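In `OCC1([CH2:9][OH:3])CO1>>[H][H].OC[C@]1([CH:9]=[O:3])CO1` the reacting atoms sit in one hydroxymethyl group: O3 bears H3, C9 bears H9 and another hydrogen, and C9 is joined to O3 and to a ring carbon. In this step, as in every member of its class, a hydrogen-hydrogen bond forms, a carbon-hydrogen bond breaks, a hydrogen-oxygen bond breaks and a carbon-oxygen single bond becomes a double bond; the members are steps that start from one molecule, all from two public data sets and recomputed here. Of a structure only the changing bonds, and which of them have an atom in common, decide on membership; 9 non-hydrogen atoms is the largest member's size.

What is the starting molecule? It is a three-membered ring of two carbons and one oxygen. One ring carbon is a methylene; the other carries two identical hydroxymethyl groups, and the group of C9 and O3 is one of them.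

Which bonds break, and where do the hydrogens go? The C9-H9 bond and the O3-H3 bond break in the same step, and H3 and H9 leave as dihydrogen through the new bond H9-H3. At the saddle point C9, O3, H3 and H9 form a ring of four atoms.

What is new in the other product? C9-O3 rises to a double bond and C9 bears one hydrogen, which makes `O=C[C@@]1(CO)CO1` an aldehyde on the ring carbon. That ring carbon now bears two different groups, the aldehyde group and the remaining hydroxymethyl group, and is drawn as a stereocentre.

Counted from the minimum at the reactant end of the path: electronic energies, gas phase, geometries from B3LYP-D3(BJ)/def2-SVP throughout. 95.9 kcal/mol at M06-2X/def2-TZVP, 94.6 kcal/mol at ωB97M-V/def2-TZVP: this step's barrier moves by -1.3 kcal/mol between the two. Its class, 106 steps computed alike, has a median of -1.8 kcal/mol for that change, with eight of ten from -2.7 kcal/mol to -1.4 kcal/mol: this step lies over the upper end of that span. The barrier at ωB97M-V/def2-TZVP of a next step computed alike is estimated by its barrier at M06-2X/def2-TZVP with the class's median added, give or take 0.9 kcal/mol: the sum lay that near in eight of ten or more of the steps counted. If nothing is added, this step's barrier at M06-2X/def2-TZVP is 1.3 kcal/mol off the one at ωB97M-V/def2-TZVP; the sum with the median, 94.1 kcal/mol, is 0.5 kcal/mol off, within the allowance; the allowance is the longer of the span's two sides from the median, so a step beyond the end nearer the median can still lie within the allowance. This step is itself among the 106 steps counted.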